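I start from this drawing: `[Au+:4]<-1(<-[C:5](#[C:6]1c1cccc(c1[NH2:1])[N:3]1CCCC1)C)<-[C:7]1N(C=CN1c1c(cccc1C(C)C)C(C)C)c1c(cccc1C(C)C)C(C)C>>[Au:4]([C:6]1=[C:5]([NH2+:1]c2c(cccc12)[N:3]1CCCC1)C)<-[C:7]1N(C=CN1c1c(cccc1C(C)C)C(C)C)c1c(cccc1C(C)C)C(C)C`. I begin at the pyrrolidine ring. Its nitrogen, N3, sits on a benzene ring. The next ring carbon carries the amino nitrogen N1, and H1 sits on N1. The ring carbon after that carries C6. C6 is the inner alkyne carbon, C5 is the outer one, and C5 bears a methyl group. Then I reach the metal, Au4, held by C5 and C6 together. An arrow in the drawing marks a ligand atom that lends electrons to the metal, and arrows from neighbouring carbons stand together for one side-on hold. At the start Au4 carries a bis(diisopropylphenyl) imidazolylidene carbene. I read the change next. As the drawing has it, C5-N1 forms, and Au4-C5 breaks. What happens here is the closure of a five-membered ring by a neighbouring heteroatom on a gold-bound alkyne. The system is a singly charged cation, taken without a counterion. Both energies and geometries rest on the neural network potential OrbMol v2. I stay with this one event. Only this step of the cycle was computed. Now I retell the forecast.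

The forecaster was given the structures, the type of step, the method and a remark on the start, but no number. The forecaster pictured a side-on start, with the metal holding C5 and C6 and the carbene carbon C7 lying across the metal as a strong donor that tempered the alkyne's appetite for a nucleophile. It reasoned that the aryl ring stabilised positive charge at C6, which pulled the metal toward C5, while ring formation demanded the reverse, a slip onto C6 as N1 attacked C5. The forecaster judged that this mismatch, along with the awkward angle of an endo attack, argued for a moderate barrier rather than a tiny one. Against that the forecaster weighed a rich aniline nitrogen held nearby by the rigid ring, only mild hindrance from the methyl on C5, and N3 ready to accept a hydrogen bond from N1-H1 as charge built on N1, which it expected to ease both the saddle point and the end. The end swapped an alkyne pi bond for a carbon-nitrogen sigma bond and a firm vinyl carbon-gold bond, yet it parked the charge on a localised ammonium without aniline conjugation and with some ring strain, so the forecaster settled on a moderately downhill step. It expected a moderate barrier on a somewhat downhill step to put the saddle point fairly early to central, with the metal already slipping away from C5.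

OrbMol v2 imitates ωB97M-V/def2-TZVPD, and a small network trained at that level on similar steps corrected the electronic energies. Zero-point energy is left out of the electronic energies. Counting starts at the starting minimum, in gas-phase electronic energy, if nothing else is said. I find a saddle point 15.5 kcal/mol above the start in electronic energy. The barrier is that of one initial conformer. The guess of 15.0 kcal/mol for the barrier in electronic energy turned out 0.5 kcal/mol too low. I also read a free energy barrier of 16.6 kcal/mol at 298 K and one atmosphere (low modes after Grimme). The correction enters the electronic energy only, and the thermal terms are the potential's own. Now the end of the step. Counted from the start, the final form is 6.4 kcal/mol lower in electronic energy. For the end minus the start in electronic energy the forecast stood at -10.0 kcal/mol, 3.6 kcal/mol too low. In free energy at 298 K the end lies at -2.3 kcal/mol against the start. I note a return barrier of 21.9 kcal/mol in electronic energy. Then I walk the geometry. C5-N1 goes from 2.26 Å in the transition structure to 1.51 Å after the step. For C5-N1 in the transition structure the forecast stood at 2.05 Å, 0.21 Å too short. C6-C5 runs from 1.23 Å before the step to 1.26 Å in the transition state and to 1.34 Å after the step. Au4-C6 is 2.23 Å before the step, 2.08 Å in the transition state and 2.04 Å after the step. Before the step the angle Au4-C6-C5 is 74°, at the transition state 103°, after the step 129°. At the saddle point the angle C7-Au4-C6 is 177°, after the step 176°. Before the step H1···N3 is 2.3 Å, at the saddle point 2.4 Å, after the step 2.8 Å. That contact lengthens, so by this distance the guess of a hydrogen bond building with the charge on N1 did not hold. Au4-C5 goes from 2.24 Å before the step to 2.66 Å at the transition state and to 3.06 Å after the step. For Au4-C5 at the transition state the guess was 2.70 Å, 0.04 Å too long.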